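Take the groups first, and read them off the reaction in front of you: `Clc1cccc([C:6]2=[CH:4][CH:7]=[CH:1][C@H:2]2[SiH3:3])c1>>Clc1cccc([C@@:6]2([SiH3:3])[CH:2]=[CH:1][CH:7]=[CH:4]2)c1`. On the left you see a ring of five carbon atoms with two double bonds. What sits on it? C2 is the one saturated ring carbon, and it carries the silyl group, whose silicon is Si3, and one hydrogen. Its ring neighbour C6 carries the chlorophenyl group, with the chlorine meta to the bond to the ring, and C6 bears no hydrogen. As drawn, double bonds join C6 to C4 and C7 to C1, and a single bond joins C4 to C7.

Now look at the right side. Where is the silyl group? It stands on C6, and C6 is now the saturated ring carbon, bearing both silicon and the chlorophenyl group. C2 still has its hydrogen and has become part of a double bond. So the silyl group passes from one ring carbon to the next, and every hydrogen stays where it was.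

What has to change for that? One bond to silicon forms and one breaks: Si3-C6 forms and Si3-C2 breaks. The ring answers by moving its double bonds. You still count two on each side, but C2-C1 rises to a double bond and C4-C7 rises to a double bond, while C6-C4 drops to a single bond and C7-C1 drops to a single bond. The ring bond between C2 and C6 is single on both sides as drawn.

How high is the pass for this shift?

Energies are electronic, at B3LYP-D3(BJ)/def2-SVP; the barrier is counted from the minimum at the reactant end of the path; each number in a solvent rests on single points at the gas-phase geometries and is set against the gas phase; 0.5 kcal/mol or less counts as about the same. Keep C2 and C6 in view, the two carbons between which silicon passes. For this shift the calculation finds a barrier of 17.2 kcal/mol in the gas phase. The conductor-like model leaves the barrier unchanged to the tenth of a kcal/mol in acetonitrile and leaves it unchanged to the tenth of a kcal/mol in toluene: both count as about the same as in the gas phase. SMD raises the barrier by 0.2 kcal/mol in acetonitrile and raises it by 0.2 kcal/mol in toluene: both count as about the same as in the gas phase. For each solvent the two continuum models, the conductor-like one and SMD, give barriers within 0.5 kcal/mol of each other. The charges are IAO charges. The labelled atoms are Si3, the silicon of the silyl group, and the ring carbons C1, C2, C4, C6 and C7: at them Si3-C6 forms, Si3-C2 breaks, C2-C1 rises to a double bond, C4-C7 rises to a double bond, C6-C4 drops to a single bond and C7-C1 drops to a single bond. Signs aside, the labelled atoms bear about as much charge at the transition state as at the reactant end of the path. Of every 100 steps computed alike whose labelled atoms bear about as much charge, signs aside, at the transition state, acetonitrile in the conductor-like model lowers the barrier in 51, leaves it about the same in 33 and raises it in 16: this step is one of the 33 with about the same barrier; in SMD acetonitrile leaves this step's barrier about the same.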